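`CO[C:7]1=[CH:9][CH2:5]N(C(C)=O)[CH2:4]1>>CO[c:7]1[cH:9][cH:5]n(C(C)=O)[cH:4]1.[H][H]`

`CC(=O)N1[CH2:5][CH:9]=[C:7](C)[CH2:4]1>>CC(=O)n1[cH:5][cH:9][c:7](C)[cH:4]1.[H][H]`

As drawn, from left to right, either reaction is a loss of dihydrogen from a five-membered ring (a 1,4-elimination across the ring).

What stays the same in the methoxy member and the methyl member is the ring and its reacting atoms. Each reactant is a five-membered ring of one nitrogen and four carbons. C4 and C5 are the two methylene carbons bonded to the nitrogen, and C7 and C9 are the carbons of the ring double bond, with C7 bonded to C4 and C9 bonded to C5. The nitrogen bears an acetyl group, which stays in place in both reactions. In each reaction, H5-C5 breaks, C4-H4 breaks and H5-H4 forms. Within the ring, C9-C7 drops to a single bond, and C7-C4 and C5-C9 each rise to a double bond. The one group that is changed sits on C7: the methoxy member has a methoxy group there, bonded through its oxygen, and the methyl member has a methyl group. C7 keeps this group and holds no departing hydrogen; it stands next to C4, which gives up H4, and is separated from C5 by C9. The products are dihydrogen and, in each member, a pyrrole with the acetyl group on nitrogen and the varied group on C7.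

Both media use one set of geometries, optimised in the gas phase; either member's barrier starts from the reactant at its lowest located minimum; the barriers are given in electronic energy, all of them at B3LYP-D3(BJ)/def2-SVP; which barrier is the lower is said only for gaps over 1.0 kcal/mol. In the gas phase one finds a barrier of 60.4 kcal/mol for the methoxy member and of 58.6 kcal/mol for the methyl member; between the two lies a gap of 1.8 kcal/mol, the methyl member being the lower. In a conductor-like polarizable continuum model of toluene the calculation gives 60.7 kcal/mol for the methoxy member and 59.1 kcal/mol for the methyl member; the methyl member's is the lower by 1.6 kcal/mol. Between the gas phase and the conductor-like model of toluene the two barriers move by +0.3 kcal/mol (the methoxy member) and +0.5 kcal/mol (the methyl member): the gap (the methyl member's barrier less the methoxy member's) goes from -1.8 kcal/mol to -1.6 kcal/mol and so moves by 0.2 kcal/mol. Taking the counted pairs of the class together, 245 pairs of 213 reactions, a single barrier moves by a median of 0.3 kcal/mol, the gap of a pair by a median of 0.1 kcal/mol, signs left aside; eight of ten gaps stay within 0.1 kcal/mol; 72 of the pairs have a gap that is called in the gas phase: in the conductor-like model of toluene the order is kept in 64 of these, turned round in none and too close to call in 8; this pair is among those counted. Turning to a further pair of the class, take the gap in the gas phase as the estimate of the gap in the conductor-like model of toluene, usually to within 0.1 kcal/mol; a barrier by itself moves by 0.3 kcal/mol in the median, at least twice as far as a gap (0.1 kcal/mol); these numbers leave aside how near the continuum model comes to the truth. Worked on this pair: a move of 0.2 kcal/mol, beyond the allowance of 0.1 kcal/mol; the order of the two holds, with the methyl member the lower in the gas phase as in the conductor-like model of toluene.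

How often such an estimate holds was counted on some computed cases of the class; for further cases it may hold less often.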